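`O=[C:5]=[CH:6]F.N#Cc1cccc([CH:7]=[O:2])c1`

C6-C7 and C5-O2 have to form, while C6-C5 drops to a single bond and C7-O2 drops to a single bond: `O=[C:5]=[CH:6]F.N#Cc1cccc([CH:7]=[O:2])c1>>N#Cc1cccc([C@@H:7]2[C@@H:6](F)[C:5](=O)[O:2]2)c1`. The drawn product carries a ring of four atoms. Before anything can be said about that change, what exactly is being compared? The fluoro member starts from `O=[C:5]=[CH:6]F`, the methyl member from `C[CH:6]=[C:5]=O`, and both meet the same aldehyde, `N#Cc1cccc([CH:7]=[O:2])c1`. The two reactions differ in one group and in nothing else. That group stands on C6, an atom that gains a bond, and C5, which gains the other new bond to O2, is its direct neighbour.

Three things have to be known. How high is each barrier? How far has each new bond come at its transition state? And does the bond at the atom carrying the group differ from the bond one atom away? For the energies, the level is ωB97M-V/def2-TZVP//B3LYP-D3(BJ)/def2-SVP in the gas phase and the energies are given in electronic energy, unless something else is named; a barrier is counted from the separated molecules. Now the barrier itself, as the calculation has it: from the fluoro member to the methyl member the barrier in electronic energy above the separated molecules at ωB97M-V/def2-TZVP//B3LYP-D3(BJ)/def2-SVP in the gas phase goes up by 11.3 kcal/mol, from 11.7 kcal/mol to 23.0 kcal/mol.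

What differs at the two transition states? Bond progress is the quantity to ask for, and bond orders are Wiberg bond orders in the IAO basis, at B3LYP-D3(BJ)/def2-SVP. The group sits on C6, and the bond to ask about next is C6-C7. For this bond, the share of its change in bond order that C6-C7 has made at the transition state of the fluoro member, 19%, is smaller than that at the transition state of the methyl member, 26%. What of the neighbouring atom C5? At C5-O2, the share of its change in bond order that C5-O2 has made at the transition state of the methyl member, 55%, is larger than that at the transition state of the fluoro member, 40%. Within the methyl member, which new bond stands further along? There, at the transition state of the methyl member, C5-O2 is further along than C6-C7. And the two forming bonds as a pair? The mean share of their change in bond order that the two forming bonds have made at the transition state of the fluoro member, 30%, is smaller than that at the transition state of the methyl member, 40%. How evenly do they change? The synchronicity at the transition state of the fluoro member, 0.63, and that at the transition state of the methyl member, 0.64, are about the same. Where on the path does each transition state stand? The transition state of the fluoro member is early, and the transition state of the methyl member is central.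

Where does the step end? The reaction energy in electronic energy between the separate, relaxed molecules of the two sides at ωB97M-V/def2-TZVP//B3LYP-D3(BJ)/def2-SVP in the gas phase for the fluoro member, -41.6 kcal/mol, is lower than that for the methyl member, -32.1 kcal/mol. How do the barriers look at the level of the geometries? The barrier in electronic energy above the separated molecules at B3LYP-D3(BJ)/def2-SVP in the gas phase for the methyl member, 16.4 kcal/mol, is higher than that for the fluoro member, 6.3 kcal/mol. Does the share of its change in bond order at C5-O2 go with the barrier in this pair? In this pair the lower barrier in electronic energy above the separated molecules at ωB97M-V/def2-TZVP//B3LYP-D3(BJ)/def2-SVP in the gas phase goes with the smaller share of its change in bond order that C5-O2 has made at the transition state.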